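On seeing `FC(F)(F)/[C:4](=[CH:9]/[C:3](c1ccco1)=[O:2])[O:1][SiH3:8]>>FC(F)(F)[C:4](/[CH:9]=[C:3](/c1ccco1)[O:2][SiH3:8])=[O:1]`, the forecaster thought at once of silicon moving between two oxygens.

As drawn, from left to right, this step is a 1,5-shift of a silyl group between the two oxygens of a silyl enol ether of a 1,3-dicarbonyl compound.

I read the drawing for myself. On the left, Si8 sits on O1. O1 sits on C4, and C4 carries the trifluoromethyl group. C4 is double-bonded to C9, and C9 carries one hydrogen. C9 is joined to C3. C3 carries the furan ring and is double-bonded to O2. On the right, Si8 sits on O2, and O1 is the carbonyl oxygen on C4. I commit to that reading. O2-Si8 forms and O1-Si8 breaks. C4-O1 rises to a double bond and O2-C3 drops to a single bond. C3-C9 rises to a double bond and C9-C4 drops to a single bond.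

The forecaster pictured silicon bridging O1 and O2 on its way across. It reasoned that silicon would tolerate an expanded coordination sphere readily. It mistakenly expected the cyclic arrangement, which is too small a ring to span both apical positions at silicon, to keep the entering and leaving oxygens nearly apical. The barrier should then stay well under what a comparable shift at carbon would cost. The forecaster argued that the trifluoromethyl group would make O1 a poorer donor and weaken O1-Si8. It argued that the furyl ring would be a mild donor and make O2 a somewhat better nucleophile. It expected both effects to trim the barrier a little. It also reasoned that the reactant would already be organized, so that little entropy would be lost. The forecaster concluded with one figure for the barrier.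

For the saddle point, it expected both silicon-oxygen contacts to be stretched past a normal single bond and still unbroken. It reasoned that O1-Si8 would stay slightly shorter than O2-Si8 because the forming bond would still be gathering in. The forecaster judged the two sides similar in stability. The transition state should then sit near the middle of the path.

That closes the forecast. Now the calculation, one thing at a time.

I start at the silicon and the bond it holds on the left. The path opens with O1-Si8 measuring 1.72 Å at the reactant end of the path. At the saddle point I find O1-Si8 measuring 1.91 Å at the transition state. The forecast of 1.93 Å for O1-Si8 is 0.02 Å longer than the calculated value and counts as a hit.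

Now the bond coming in. The optimised saddle point has O2-Si8 measuring 1.92 Å. The forecast of 2.00 Å for O2-Si8 is 0.08 Å longer than the calculated value and counts as a hit. I stay with that bond to the other end of the path, where I read O2-Si8 measuring 1.72 Å at the product end of the path.

The lengths are done. I turn to how the bonding is shared out, and I fix my terms: the charges are IAO charges and the bond orders are of Wiberg's kind, in the IAO basis, at B3LYP-D3(BJ)/def2-SVP. At the saddle point, silicon is bound to both oxygens, with a bond order of 0.46 for O2-Si8 at the transition state and a bond order of 0.46 for O1-Si8. Against the two ends of the path, O2-Si8 has covered 60% of the way to its product bond order. On the other side, O1-Si8 has covered 40% of the way to its product bond order. The two forming and breaking bonds have made 50% of their change in bond order on average. On where the saddle point sits, the blind forecast that the transition state would be central holds: the saddle point is central.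

The backbone comes next. Along the carbon-oxygen links, the saddle point shows a bond order of 1.37 for O2-C3 at the transition state and a bond order of 1.37 for C4-O1. Between the carbons, the same structure has a bond order of 1.26 for C3-C9 and a bond order of 1.43 for C9-C4. Along the path the bonds change in one stage.

Then the charges, atom by atom. On the oxygen that lets silicon go, I set -0.52 e on O1 at the reactant end of the path beside -0.46 e on O1 at the transition state. On the oxygen that takes silicon up, I set -0.45 e on O2 at the reactant end of the path beside -0.47 e on O2 at the transition state. Silicon itself shows 0.87 e on Si8 at the reactant end of the path and 0.85 e on Si8 at the transition state.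

I have reached the energies. For these, barriers are counted from the minimum at the reactant end of the path; unless something else is named they are given in free energy (low modes after Grimme, 1 M), in the gas phase, at ωB97M-V/def2-TZVP//B3LYP-D3(BJ)/def2-SVP. I begin with the two ends of the path. The step comes with a 0.8 kcal/mol reaction energy in free energy (low modes after Grimme, 1 M) between the minima at the two ends of the path at ωB97M-V/def2-TZVP//B3LYP-D3(BJ)/def2-SVP in the gas phase.

I check the surroundings next. Going from the gas phase to the SMD (solvation model based on density) continuum model of toluene at B3LYP-D3(BJ)/def2-SVP, in electronic energy, moves the barrier, counted from the reactant at its lowest located minimum, by 0.6 kcal/mol, which counts as about the same. Going from the gas phase to the SMD (solvation model based on density) continuum model of acetonitrile at B3LYP-D3(BJ)/def2-SVP, in electronic energy, lowers the barrier, counted from the reactant at its lowest located minimum, by 1.5 kcal/mol.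

One question remains, and I answer it in free energy: how high is the climb itself?

On the geometries optimised at B3LYP-D3(BJ)/def2-SVP, the saddle point's and those of the minima on both sides, the barrier in free energy (low modes after Grimme, 1 M) above the minimum at the reactant end of the path in the gas phase comes to 6.2 kcal/mol at B3LYP-D3(BJ)/def2-SVP, 5.5 kcal/mol at B3LYP/6-31G(d), 6.6 kcal/mol at B3LYP-D3(BJ)/def2-TZVP, 4.9 kcal/mol at PBE0-D3(BJ)/def2-SVP and 6.3 kcal/mol at ωB97M-V/def2-TZVP. The blind forecast of 14.0 kcal/mol for the barrier in free energy (low modes after Grimme, 1 M) above the minimum at the reactant end of the path at ωB97M-V/def2-TZVP//B3LYP-D3(BJ)/def2-SVP in the gas phase lies 7.7 kcal/mol over the calculated value.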